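`FC(F)(F)[C:8]([CH:2]=[CH2:9])=[CH2:4].O=C[C:3](Br)=[CH2:5]`

The ring of atoms in which the bonds change has six members, and read around it they are C4, C8, C2, C9, C5 and C3. Four of these atoms belong to one molecule and two to the other.

The diene is `FC(F)(F)[C:8]([CH:2]=[CH2:9])=[CH2:4]`, an open chain of four carbons. C4 and C9 are its two methylene ends, and C8 and C2 are its inner carbons. The trifluoromethyl group sits on C8, and C2 carries one hydrogen. The alkene is `O=C[C:3](Br)=[CH2:5]`. C5 is its methylene end, and C3 bears a bromine atom and an aldehyde group, so both of these groups stand directly on a reacting carbon. The shape of the transition state is exo, and the diene in it is s-cis.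

Two new bonds join the molecules: C9-C5 forms between two methylene ends, and C4-C3 forms between the remaining methylene end of the diene and the carbon that holds the bromine. In the same step, C8-C4 drops to a single bond, C9-C2 drops to a single bond, C5-C3 drops to a single bond, and C2-C8 rises to a double bond. No atom leaves.

The product is `O=C[C@:3]1(Br)[CH2:4][C:8](C(F)(F)F)=[CH:2][CH2:9][CH2:5]1`, a cyclohexene whose one ring double bond is C2-C8. The trifluoromethyl group stays on C8, now a carbon of that double bond. C3 is a ring carbon with four carbon or bromine neighbours: the bromine atom, the aldehyde group, C4 and C5. It is the one stereocentre of the product. C4 is a ring methylene that lies between C3 and C8, and the methylenes C9 and C5 stand side by side in the saturated part of the ring.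

For this reaction's class there is a card, counted over 39 reactions that we computed ourselves; as drawn, each is a Diels-Alder reaction, and each has a path that joins its two ends; all of them are computed here along the path that puts the dienophile's carbonyl, cyano or nitro group exo (away from the diene's inner carbons) and places the carbon that bears it 1,3 to the diene's substituted carbon on the new ring, and pair a 2-substituted open-chain diene with a 1,1-disubstituted alkene. The level is ωB97M-V/def2-TZVP//B3LYP-D3(BJ)/def2-SVP in the gas phase, the energies are electronic, and a barrier counts from the separated molecules. Eight of ten barriers of the card lie between 15.8 kcal/mol and 18.5 kcal/mol; the median is 17.6 kcal/mol. As an estimate for a member left out, the median of the others has a mean absolute error of 1.0 kcal/mol; for 90% of the members it lies within two kcal/mol. The card's estimate for this reaction, made without it, comes to 17.6 kcal/mol. The calculation gives a barrier of 15.8 kcal/mol. Against the card's middle eight tenths this barrier lies at the span's lower edge. The estimate missed by 1.8 kcal/mol, too high; that is larger than the card's mean error of 1.0 kcal/mol. At the saddle point, C9-C5: between 1.99 Å and 2.11 Å in eight of ten of the card's reactions, 2.05 Å by the card's estimate, 2.05 Å in the calculation; C4-C3: between 2.45 Å and 2.64 Å in eight of ten of the card's reactions, 2.53 Å by the card's estimate, 2.58 Å in the calculation. The saddle point is early, judged by how far the bond changes have come.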